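Study notes, this step. Straight from the drawing, `Fc1cc(F)c[n:5]c1.Clc1ccc([C:9](=[O:2])[O:6][OH:7])cc1>>Fc1cc(F)c[n+:5]([O-:7])c1.Clc1ccc([C:9]([OH:2])=[O:6])cc1`: N5 sits in a ring, bonded to two ring carbons, and carries neither hydrogen nor substituent. Each of those two carbons bears a hydrogen, and the next carbon along on each side bears a fluorine, with one ring carbon and its hydrogen between the two fluorine carbons. That ring has six members, five carbons and one nitrogen. In the other molecule C9 is the carbonyl carbon: it is double-bonded to O2, single-bonded to O6 and attached to a benzene ring that has a chlorine on the opposite carbon. O6 links on to O7, and O7 ends the chain with H7. Neither reactant carries a formal charge.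

As drawn, from left to right, this step is an oxidation of a pyridine at nitrogen to its N-oxide by a peracid.

The new bond N5-O7 forms, and O7-O6, the oxygen-oxygen link of the peracid, breaks. O7-H7 breaks as well, and H7 goes to the carbonyl oxygen, where H7-O2 forms. At C9, C9-O2 drops to a single bond and O6-C9 rises to a double bond. In the products N5 bears O7 and a formal plus charge, O7 bears a formal minus charge and no other partner, and C9 heads a carboxylic acid, with O6 as its carbonyl oxygen and O2 as its hydroxyl oxygen holding H7.

The two barriers are taken from the separated molecules; one level serves throughout, B3LYP-D3(BJ)/def2-SVP, for geometries and harmonic frequencies too; free energies are for ideal gases at 1 atm each, 298.15 K; in this class two molecules meet at the saddle point. A free energy of activation holds more than the electronic barrier: the changes in zero-point energy and thermal enthalpy, and the entropy change times minus the temperature. This step's barrier is 14.0 kcal/mol in electronic energy and 24.3 kcal/mol in free energy: a correction of +10.3 kcal/mol. At the saddle point the two partners travel and tumble as one body; the free motion that is lost shows in the entropy term, +10.5 kcal/mol by itself. The class is counted over 58 steps: their median correction is +10.2 kcal/mol, and four in five of them fall between +9.7 kcal/mol and +12.4 kcal/mol; the step told here lies inside that range. The electronic barrier of a further step, raised by 10.2 kcal/mol, estimates the barrier in free energy; the margin, 2.2 kcal/mol, was enough for at least four in five counted steps. Tried on this step: 14.0 kcal/mol and 10.2 kcal/mol add up to 24.2 kcal/mol; the calculation gives 24.3 kcal/mol: 0.1 kcal/mol off, inside the margin.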